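`C[C@@H:2]1[C:1](=O)[CH:7]=[C:6]1c1c(F)c(F)c(F)c(F)c1F>>C/[CH:2]=[C:6](/c1c(F)c(F)c(F)c(F)c1F)[CH:7]=[C:1]=O`

`C[C@@H:2]1[C:1](=O)[CH:7]=[C:6]1c1ccoc1>>C/[CH:2]=[C:6](/c1ccoc1)[CH:7]=[C:1]=O`

One class holds both reactions shown: taken from left to right as drawn, either one is an electrocyclic ring opening of a cyclobutenone to a vinylketene.

The pentafluorophenyl member and the 3-furyl member share one reacting frame: the four carbons C1, C2, C6 and C7, with the oxygen on C1 and the methyl group on C2. On the left-hand side of each reaction, these four carbons form a four-membered ring in which C1 is a ketone carbon bonded to C2 and C7, and a double bond joins C7 to C6. C2 is drawn as a stereocentre, bearing one hydrogen beside the methyl group. On the right-hand side the ring is gone, and the four carbons form an open chain in the order C2, C6, C7, C1, ending at C1 in a ketene unit. The drawn changes are the same in both reactions. C1-C2 breaks. C1-C7 rises to a double bond, C6-C2 rises to a double bond, and C7-C6 drops to a single bond. C2 is a stereocentre no longer, and the right-hand side is drawn with a defined geometry at its new double bond to C6. The one group changed is the ring substituent on C6: pentafluorophenyl in the pentafluorophenyl member, 3-furyl in the 3-furyl member. It stands on C6 on both sides of each reaction. C6 is one of the atoms whose bonds change, and it is next to C2, one end of the bond that breaks.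

A reaction energy is, for both members, the difference between the reactant and the product, each at its lowest located minimum, left-hand side subtracted from right-hand side; gas phase and electronic energy are common to the four reaction energies; the same structures, those optimised at B3LYP-D3(BJ)/def2-SVP, are used at both levels; a difference of 1.0 kcal/mol or less is too close to call; above that, the lower reaction energy is the more negative or less positive one. At M06-2X/def2-TZVP the reaction energy of the pentafluorophenyl member is -0.6 kcal/mol and that of the 3-furyl member 0.0 kcal/mol: too close to call, the difference being 0.6 kcal/mol. The pentafluorophenyl member has a reaction energy of 1.3 kcal/mol at ωB97M-V/def2-TZVP, the 3-furyl member one of 2.5 kcal/mol; the two differ by 1.2 kcal/mol, with the pentafluorophenyl member the lower. Subtracting the pentafluorophenyl member's reaction energy from the 3-furyl member's gives the energy of a formal exchange: the 3-furyl member's reaction forwards, the pentafluorophenyl member's backwards. As the level changes, the pentafluorophenyl member's reaction energy shifts by +1.9 kcal/mol, the 3-furyl member's by +2.5 kcal/mol: the difference goes from +0.6 kcal/mol to +1.2 kcal/mol, a change of 0.6 kcal/mol. Within the class (350 counted pairs from 307 reactions), the median sizes are 2.4 kcal/mol for the shift of a reaction energy and 0.3 kcal/mol for the change of a difference; in eight pairs out of ten the change stays at 0.6 kcal/mol or less; of 247 pairs with a lower member at M06-2X/def2-TZVP, that member is still the lower at ωB97M-V/def2-TZVP in 229, the other one in none, and the call is too close in 18; this pair is one of the pairs counted for the class. For a pair of the class that was not counted, take the difference as it stands at M06-2X/def2-TZVP and use that value at ωB97M-V/def2-TZVP: eight pairs out of ten stay within 0.6 kcal/mol; in 229 of the 247 ranked pairs the lower member stays the same; for a single reaction energy the median shift is 2.4 kcal/mol: at least twice a difference's 0.3 kcal/mol; whether either level is right in itself, these counts do not say. The rule, applied to this pair, misses by 0.6 kcal/mol, within the 0.6 kcal/mol allowed; the call is too close at M06-2X/def2-TZVP; at ωB97M-V/def2-TZVP the lower reaction energy belongs to the pentafluorophenyl member.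

How often such an estimate holds was counted on some computed cases of the class; for further cases it may hold less often.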